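The forecaster had the drawn structures, the bonds that change, the level, the medium and the question; it had no number from the calculation, no energy, no length and no charge. For my own later use, start where it started, with the reaction as drawn: `C[C:3](=[O:7])/[C:5](C(F)(F)F)=[C:2](/C)[CH3:4]>>C/[C:3]([OH:7])=[C:5](\C(F)(F)F)[C:2](C)=[CH2:4]`.

Read the left side carefully. C3 is the carbonyl carbon: it carries O7 and a methyl group, and it is joined to C5. C5 bears the trifluoromethyl group and sits in a double bond to C2. C2 carries two methyl groups, and one of them is C4, which holds H4. On the right side the former H4 sits on O7. The H4-C4 bond breaks and the H4-O7 bond forms. Around them the drawing rearranges: C4-C2 rises to a double bond, C5-C3 rises to a double bond, C2-C5 drops to a single bond and C3-O7 drops to a single bond.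

As drawn, from left to right, this step is a [1,5] sigmatropic shift of hydrogen from a methyl group, cis to the carbonyl group, to the oxygen of an enone or enal, giving a dienol.

From the structures alone the forecaster reasoned that a strong carbon-hydrogen bond would have to break while the oxygen-hydrogen bond would be only partly made. It reasoned that the pi electrons would have to reorganize over a constrained ring, which would make the shift expensive. The forecaster thought the reactant would start out somewhat destabilized, and that this would take a little off the barrier. The forecaster assumed the dienol to be less stable than the ketone, and the forecaster inferred that the step would climb in energy. A climb of that kind should put the transition state past the midpoint of the path, with H4-C4 stretched and H4-O7 short of its final length. The forecaster concluded that the transition state would be late. The forecaster guessed a figure for the barrier and a length for each of the two bonds to H4.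

Where does H4 stand between its two neighbours at the saddle point? Start from the bond it leaves. The reactant has H4-C4 at 1.10 Å at the reactant end of the path. The optimised saddle point has H4-C4 at 1.37 Å at the transition state. The forecast of 1.42 Å for H4-C4 turned out 0.05 Å too long, which counts as a hit.

Now the atom that receives it. In the calculation the saddle point has H4-O7 at 1.25 Å. For this partner, the forecast of 1.24 Å for H4-O7 turned out 0.01 Å too short, which counts as a hit. The dienol has H4-O7 at 0.98 Å at the product end of the path.

With the geometry in hand, the next question is how high that saddle point lies above the enone. Unless something else is named, an energy here is an electronic energy at ωB97M-V/def2-TZVP on geometries from B3LYP-D3(BJ)/def2-SVP in the gas phase and a barrier is counted from the minimum at the reactant end of the path. On the geometries optimised at B3LYP-D3(BJ)/def2-SVP, the saddle point's and those of the minima on both sides, the barrier in electronic energy above the minimum at the reactant end of the path in the gas phase comes to 22.6 kcal/mol at B3LYP-D3(BJ)/def2-SVP, 26.2 kcal/mol at M06-2X/6-311+G(d,p), 20.9 kcal/mol at PBE0-D3(BJ)/def2-SVP, 26.1 kcal/mol at ωB97X-D/def2-TZVP and 26.1 kcal/mol at ωB97M-V/def2-TZVP. The blind forecast of 36.0 kcal/mol for the barrier in electronic energy above the minimum at the reactant end of the path at ωB97M-V/def2-TZVP//B3LYP-D3(BJ)/def2-SVP in the gas phase turned out 9.9 kcal/mol too high.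

The two ends of the path differ as well, and the calculation comes to a reaction energy of 6.0 kcal/mol at ωB97M-V/def2-TZVP//B3LYP-D3(BJ)/def2-SVP in the gas phase, in electronic energy, between the minima at the two ends of the path.

Next, the medium around the molecule. At B3LYP-D3(BJ)/def2-SVP, in electronic energy, the SMD (solvation model based on density) continuum model of acetonitrile in place of the gas phase raises the barrier, counted from the reactant at its lowest located minimum, by 1.2 kcal/mol. A second medium: at B3LYP-D3(BJ)/def2-SVP, in electronic energy, the SMD (solvation model based on density) continuum model of toluene in place of the gas phase moves the barrier, counted from the reactant at its lowest located minimum, by 0.7 kcal/mol: the two values count as about the same.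

Back to the saddle point, and to how the bonds get there. Along the path the bonds change in one stage. Bond orders are Wiberg bond orders in the IAO basis and charges are IAO charges, at B3LYP-D3(BJ)/def2-SVP. The two bonds to H4 stand at a bond order of 0.41 for H4-O7 at the transition state and a bond order of 0.44 for H4-C4. On the side of the former alkene the saddle point has a bond order of 1.38 for C4-C2 and a bond order of 1.32 for C2-C5. On the side of the former carbonyl group it has a bond order of 1.31 for C5-C3 and a bond order of 1.44 for C3-O7.

What do the atoms at the ends of the transfer carry? The migrating hydrogen has 0.16 e on H4 at the reactant end of the path and then 0.27 e on H4 at the transition state. The carbon it leaves has -0.39 e on C4 at the reactant end of the path and then -0.45 e on C4 at the transition state. The oxygen it reaches has -0.41 e on O7 at the reactant end of the path and then -0.42 e on O7 at the transition state.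

How far have the two bonds to H4 come at the saddle point? H4-O7 has covered 50% of the way to its product bond order, and H4-C4 has covered 55% of the way to its product bond order. At the transition state, H4-C4 and H4-O7 are about equally far along. The two forming and breaking bonds have made 53% of their change in bond order on average at the transition state.

That leaves the place of the transition state on the path: the blind forecast that the transition state would be late does not hold: the transition state is central.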